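Read as drawn, the four-membered ring carries a dimethylamide group on one carbon and a ketone oxygen on the neighbouring carbon: `CN(C)C(=O)[C@@H:9]1[CH2:3][CH2:8][C:2]1=O>>CN(C)C(=O)[CH:9]=[C:2]=O.[CH2:3]=[CH2:8]`. The step drawn here, read from left to right, is a [2+2] cycloreversion of a cyclobutanone to a ketene and an alkene. C2 is the ketone carbon; C9, its ring neighbour, bears the carbonyl carbon of the dimethylamide group and one hydrogen, and it is a stereocentre as drawn. C3 and C8 are the two methylene carbons, with C3 bonded to C9 and C8 bonded to C2. C9-C3 breaks and C8-C2 breaks. C9-C2 rises to a double bond, and C3-C8 rises to a double bond. In the ketene, C2 bears two double bonds, one to C9 and one to oxygen, and C9 is no stereocentre. C3 and C8, with two hydrogens each, make up the second product, ethene. A solvent model enters by single points alone, on the geometries optimised in the gas phase; the level is B3LYP-D3(BJ)/def2-SVP throughout, and the kind of energy is electronic; each barrier stands above the reactant at its lowest located minimum. This step's barrier is 48.9 kcal/mol in a conductor-like polarizable continuum model of acetonitrile and 49.9 kcal/mol in the SMD (solvation model based on density) continuum model of acetonitrile, a shift of +1.0 kcal/mol with the change of model. Taking the 53 counted steps of the class together, eight of ten shifts lie from +0.8 kcal/mol to +1.4 kcal/mol, around a median of +1.1 kcal/mol; this step belongs to those counted and lies within that span. Should a further step of the class come up, to get the barrier in the SMD model of acetonitrile, add 1.1 kcal/mol to the one in the conductor-like model of acetonitrile; the margin that goes with the estimate is 0.3 kcal/mol, the span's greatest distance from the median; what the margin covers is the shift's spread among the counted steps, not a model's error. With this step's own numbers the rule reads 48.9 kcal/mol plus 1.1 kcal/mol, or 50.0 kcal/mol, beside 49.9 kcal/mol computed in the SMD model of acetonitrile, so that 0.1 kcal/mol lies between the two, inside the margin; the barrier in the conductor-like model of acetonitrile, left as it is, lies 1.0 kcal/mol from the value computed in the SMD model of acetonitrile.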